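In `FC(F)(F)/[CH:2]=[CH:8]/[CH:1]=[CH2:6].N#Cc1cccc([CH:7]=[O:4])c1>>N#Cc1cccc([C@@H:7]2[C@H:2](C(F)(F)F)[CH:8]=[CH:1][CH2:6][O:4]2)c1`, the bonds that have to be made are C2-C7 and C6-O4. The drawn structures show no bond lost outright: C2-C8 drops to a single bond, C1-C6 drops to a single bond, C7-O4 drops to a single bond, and C8-C1 rises to a double bond. C2 carries the trifluoromethyl group, C6 is the methylene end of the diene, and C7 is the aldehyde carbon on the ring that bears the cyano group. In the product, O4, C7, C2, C8, C1 and C6 make up a six-membered ring. As drawn, from left to right, this step is a hetero-Diels-Alder reaction of a diene with a heterodienophile.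

The saddle point and the minima on both sides were optimised at B3LYP-D3(BJ)/def2-SVP, and every other level is a single point on those geometries. At the saddle point the reacting atoms form a ring of six atoms, and its shape is endo. How high does the barrier stand on these structures? How far apart are the numbers that the different levels give for it? And what of the reaction energy?

Unless the sentence names something else, read every energy as electronic energy at B3LYP-D3(BJ)/def2-SVP in the gas phase and every barrier as measured from the separated molecules. The geometry's own level gives a barrier of 16.9 kcal/mol above the separated molecules, in electronic energy at B3LYP-D3(BJ)/def2-SVP in the gas phase. The first single point on the saddle point comes to a barrier of 28.0 kcal/mol above the separated molecules, in electronic energy at B3LYP/def2-SVP//B3LYP-D3(BJ)/def2-SVP in the gas phase. A change of basis set brings a barrier of 16.3 kcal/mol above the separated molecules, in electronic energy at B3LYP-D3(BJ)/6-31G(d)//B3LYP-D3(BJ)/def2-SVP in the gas phase. Another basis set brings a barrier of 22.7 kcal/mol above the separated molecules, in electronic energy at B3LYP-D3(BJ)/def2-TZVP//B3LYP-D3(BJ)/def2-SVP in the gas phase. Next comes a barrier of 18.3 kcal/mol above the separated molecules, in electronic energy at M06-2X/6-31G(d)//B3LYP-D3(BJ)/def2-SVP in the gas phase. The remaining single point carries a barrier of 14.9 kcal/mol above the separated molecules, in electronic energy at PBE0-D3(BJ)/def2-SVP//B3LYP-D3(BJ)/def2-SVP in the gas phase.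

Now the two ends of the step. The geometry's own level gives a -22.9 kcal/mol reaction energy between the separate, relaxed molecules of the two sides, in electronic energy at B3LYP-D3(BJ)/def2-SVP in the gas phase. The first single points on the minima come to a -13.8 kcal/mol reaction energy between the separate, relaxed molecules of the two sides, in electronic energy at B3LYP/def2-SVP//B3LYP-D3(BJ)/def2-SVP in the gas phase. A change of basis set brings a -22.1 kcal/mol reaction energy between the separate, relaxed molecules of the two sides, in electronic energy at B3LYP-D3(BJ)/6-31G(d)//B3LYP-D3(BJ)/def2-SVP in the gas phase. Another basis set brings a -14.3 kcal/mol reaction energy between the separate, relaxed molecules of the two sides, in electronic energy at B3LYP-D3(BJ)/def2-TZVP//B3LYP-D3(BJ)/def2-SVP in the gas phase. Next comes a -29.9 kcal/mol reaction energy between the separate, relaxed molecules of the two sides, in electronic energy at M06-2X/6-31G(d)//B3LYP-D3(BJ)/def2-SVP in the gas phase. The remaining single points carry a -31.5 kcal/mol reaction energy between the separate, relaxed molecules of the two sides, in electronic energy at PBE0-D3(BJ)/def2-SVP//B3LYP-D3(BJ)/def2-SVP in the gas phase.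

Each barrier can now be set beside the value at the geometry's own level, in the same sequence of levels. To begin with, going from B3LYP-D3(BJ)/def2-SVP to B3LYP/def2-SVP//B3LYP-D3(BJ)/def2-SVP, in electronic energy in the gas phase, raises the barrier, counted from the separated molecules, by 11.1 kcal/mol. Among the basis sets, going from B3LYP-D3(BJ)/def2-SVP to B3LYP-D3(BJ)/6-31G(d)//B3LYP-D3(BJ)/def2-SVP, in electronic energy in the gas phase, moves the barrier, counted from the separated molecules, by 0.6 kcal/mol: the two values count as about the same. Then, going from B3LYP-D3(BJ)/def2-SVP to B3LYP-D3(BJ)/def2-TZVP//B3LYP-D3(BJ)/def2-SVP, in electronic energy in the gas phase, raises the barrier, counted from the separated molecules, by 5.8 kcal/mol. Next, going from B3LYP-D3(BJ)/def2-SVP to M06-2X/6-31G(d)//B3LYP-D3(BJ)/def2-SVP, in electronic energy in the gas phase, raises the barrier, counted from the separated molecules, by 1.4 kcal/mol. Finally, going from B3LYP-D3(BJ)/def2-SVP to PBE0-D3(BJ)/def2-SVP//B3LYP-D3(BJ)/def2-SVP, in electronic energy in the gas phase, lowers the barrier, counted from the separated molecules, by 2.0 kcal/mol. Outside that comparison, ωB97M-V/def2-TZVP, which benchmarks usually find more accurate, gives this step a barrier of 23.3 kcal/mol and a reaction energy of -24.2 kcal/mol on the same geometries.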